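Bonds to make and break, read by their labels off this reaction: `[CH3:7][OH:6].C[C:1](C)=[N:5]c1ccncc1>>[CH2:7]=[O:6].C[CH:1](C)[NH:5]c1ccncc1`. As drawn, from left to right, this step is an uncatalysed transfer of two hydrogens from an alcohol to an imine.

The two bonds that form are H7-C1 and H6-N5; the two that break are H7-C7 and O6-H6. C7-O6 rises to a double bond. C1-N5 drops to a single bond.

Now, what carries what. The alcohol is methanol, `[CH3:7][OH:6]`: C7 holds O6, H7 and two unnamed hydrogens, and O6 holds C7 and H6. The imine, `C[C:1](C)=[N:5]c1ccncc1`, has C1 double-bonded to N5, and C1 also bears two methyl groups. Neither C1 nor N5 has a hydrogen in this molecule. The remaining substituent on N5 is a pyridine ring of six atoms, five carbons and one nitrogen, attached through the ring carbon opposite the ring nitrogen.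

So H7 passes from carbon to carbon, and H6 passes from oxygen to nitrogen. The two hydrogens come from neighbouring atoms of the alcohol, C7 and O6, and they go to neighbouring atoms of the imine, C1 and N5. The ring bonds and the methyl groups stand outside the list of changes.

New on the product side: formaldehyde, `[CH2:7]=[O:6]`, where C7 keeps its two unnamed hydrogens and O6 bears no hydrogen; and the secondary amine, `C[CH:1](C)[NH:5]c1ccncc1`, where C1 now bears the former H7 beside its two methyl groups and N5 bears the former H6 beside the pyridine ring.

Electronic energies in the gas phase, barriers from the separated molecules; both levels on geometries from B3LYP-D3(BJ)/def2-SVP. This step's barrier reads 26.5 kcal/mol at B3LYP/def2-SVP and 19.8 kcal/mol at B3LYP-D3(BJ)/def2-SVP, a move by -6.7 kcal/mol. Its class, 62 steps computed alike, has a median of -6.7 kcal/mol for that change, with eight of ten from -8.2 kcal/mol to -5.8 kcal/mol: this step lies inside that span. Add the class's median to a barrier at B3LYP/def2-SVP: in eight of ten or more of these steps the sum lay within 1.5 kcal/mol of the barrier at B3LYP-D3(BJ)/def2-SVP; on a next step of the class allow for as much. For this step too the sum came within the allowance: 19.8 kcal/mol, 0.0 kcal/mol from its barrier at B3LYP-D3(BJ)/def2-SVP; taken as it is, the barrier at B3LYP/def2-SVP misses that at B3LYP-D3(BJ)/def2-SVP by 6.7 kcal/mol; this step is one of the 62 steps counted. On the same geometries the more reliable ωB97M-V/def2-TZVP gives this step a barrier of 31.5 kcal/mol.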